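`Clc1ccc(/[CH:3]=[S+:4]/[O-:8])cc1.CC[C:9]#[CH:1]`

A chlorophenyl ring sits on C3 and an ethyl group on C9 in the step as drawn, `Clc1ccc(/[CH:3]=[S+:4]/[O-:8])cc1.CC[C:9]#[CH:1]>>CC[C:9]1=[CH:1][C@@H:3](c2ccc(Cl)cc2)[S:4][O:8]1`. C3 also bears one hydrogen and is doubly bonded to S4. S4 carries a formal plus charge and is bonded to O8, which carries a formal minus charge. C1 is the terminal alkyne carbon and keeps its hydrogen.

The step drawn here, read from left to right, is a 1,3-dipolar cycloaddition of a sulfine (a thiocarbonyl oxide) to an alkyne.

Which bonds must change? C3-C1 forms and O8-C9 forms. C3-S4 drops to a single bond, and the triple bond C1-C9 becomes a double bond. The product holds a ring of five atoms: C3, S4, O8, C9 and C1.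

How high should the climb be? The forecaster reasoned that an alkyne would be a less willing partner than an alkene because its stiffer pi system would pay more on bending. It expected a barrier somewhat above that of a comparable alkene case. The forecaster judged the sulfine a reactive dipole with a soft carbon-sulfur double bond, and it expected that softness to hold the barrier down.

What should the exchange of bonds be worth? The forecaster reasoned that a weak carbon-sulfur pi bond and one alkyne pi bond would be traded for a carbon-carbon sigma bond and a carbon-oxygen sigma bond. It expected the weak sulfur-oxygen link of the new ring to count against the step. It also expected a cost from the lost conjugation between sulfine and aryl ring. The forecaster concluded that the step would be exothermic.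

So to the saddle point itself. Barriers are counted from the separated molecules; unless something else is named they are given in electronic energy, in the gas phase, at ωB97M-V/def2-TZVP//B3LYP-D3(BJ)/def2-SVP. The calculation finds a 17.8 kcal/mol barrier in electronic energy above the separated molecules at ωB97M-V/def2-TZVP//B3LYP-D3(BJ)/def2-SVP in the gas phase. The blind forecast of 16.0 kcal/mol for the barrier in electronic energy above the separated molecules at ωB97M-V/def2-TZVP//B3LYP-D3(BJ)/def2-SVP in the gas phase came out 1.8 kcal/mol too low, which counts as a hit.

What does the same saddle point cost in other kinds of energy? Zero-point energy comes in with an 18.8 kcal/mol barrier in electronic energy with zero-point energy above the separated molecules at ωB97M-V/def2-TZVP//B3LYP-D3(BJ)/def2-SVP in the gas phase. Enthalpy brings an 18.3 kcal/mol barrier in enthalpy above the separated molecules at ωB97M-V/def2-TZVP//B3LYP-D3(BJ)/def2-SVP in the gas phase. Free energy brings a 31.5 kcal/mol barrier in free energy (harmonic, 1 atm) above the separated molecules at ωB97M-V/def2-TZVP//B3LYP-D3(BJ)/def2-SVP in the gas phase. Going from electronic energy to free energy (harmonic, 1 atm) at B3LYP-D3(BJ)/def2-SVP in the gas phase raises the barrier, counted from the separated molecules, by 13.7 kcal/mol.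

The treatment of low modes after Grimme places each vibration's entropy between that of a harmonic oscillator and that of a free rotor, closer to the rotor the softer the vibration, while zero-point energy and enthalpy stay harmonic. This treatment yields a 32.1 kcal/mol barrier in free energy (low modes after Grimme, 1 atm) above the separated molecules at ωB97M-V/def2-TZVP//B3LYP-D3(BJ)/def2-SVP in the gas phase.

The standard state remains. The harmonic count then stands at a 29.6 kcal/mol barrier in free energy (harmonic, 1 M) above the separated molecules at ωB97M-V/def2-TZVP//B3LYP-D3(BJ)/def2-SVP in the gas phase. Its counterpart after Grimme is a 30.2 kcal/mol barrier in free energy (low modes after Grimme, 1 M) above the separated molecules at ωB97M-V/def2-TZVP//B3LYP-D3(BJ)/def2-SVP in the gas phase.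

Where does the step lead? The path ends with a reaction energy of -49.2 kcal/mol in electronic energy between the minima at the two ends of the path at ωB97M-V/def2-TZVP//B3LYP-D3(BJ)/def2-SVP in the gas phase. The step also shows a reaction energy of -55.7 kcal/mol in electronic energy between the minima at the two ends of the path at B3LYP-D3(BJ)/def2-SVP in the gas phase. The two sides show a reaction energy of -53.9 kcal/mol in electronic energy between the separate, relaxed molecules of the two sides at ωB97M-V/def2-TZVP//B3LYP-D3(BJ)/def2-SVP in the gas phase. The blind forecast of -31.0 kcal/mol for the reaction energy in electronic energy between the separate, relaxed molecules of the two sides at ωB97M-V/def2-TZVP//B3LYP-D3(BJ)/def2-SVP in the gas phase came out 22.9 kcal/mol too high.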